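I begin with the drawing: `O=C(N1CCN2C(=O)N([C@H]3C[C@@H]3c3ccccc3)C(=O)[C@H]2C1)N(C[CH:2]=[CH2:1])c1c(-c2ccccc2)cnc[c:5]1>>O=C(N1CCN2C(=O)N([C@H]3C[C@@H]3c3ccccc3)C(=O)[C@H]2C1)N1C[C@@H:2]([CH2:1])[c:5]2cncc(-c3ccccc3)c21`. C5 is a ring carbon of the pyridine, drawn as the radical centre. Its ring neighbour bears the nitrogen of a urea. That nitrogen carries the allyl group, with C2 as the inner alkene carbon and C1 as the terminal methylene. A phenyl group sits on the next ring carbon beyond the one with the nitrogen. I commit to the bonds now. C2-C5 forms. C1-C2 falls to a single bond, and the product carries its radical centre on C1.

The reaction is a five-membered ring closure by an aryl radical on an allyl group.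

From the structures one would expect a very reactive radical at C5. The forecaster reasoned that the electron-poor pyridine would make it more electrophilic still. A strong carbon-carbon bond should form at the cost of the alkene's double bond, so the step should be strongly exothermic. The forecaster expected an early transition state with a long forming C2-C5 bond. It thought the urea nitrogen and the neighbouring phenyl group would raise the barrier, and that bringing the allyl arm over C5 would also cost energy.

Now I go to the forming bond. The computed structure shows C2-C5 measuring 2.28 Å at the saddle point. The guess of 2.32 Å for C2-C5 lay 0.04 Å too long. The new bond in the product side comes to C2-C5 at 1.52 Å at the product end. Next I check the alkene bond, and I write down C1-C2 at 1.33 Å at the reactant end of the path. The saddle point has a C1-C2 distance of 1.35 Å at the transition state, and the product side has C1-C2 of length 1.48 Å at the path's end.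

Energies are my last question. Values are gas-phase electronic energy, measured from the minimum on the reactant side. The origin of both geometries and energies is OrbMol v2 (a neural network potential).

How high is the climb? The computed profile has a barrier that comes to 2.5 kcal/mol. The blind guess of 6.0 kcal/mol for the barrier proved 3.5 kcal/mol too high. Where does the step finish? The calculation closes with a reaction energy of -32.8 kcal/mol from one end of the path to the other. The path began from one starting conformer. The potential was trained to match ωB97M-V/def2-TZVPD.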